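Notes to self, groups first: in `C/[CH:1]=[CH:9]\[CH:2]=[CH2:7]` a methyl group sits on C1 and C7 is a bare methylene end, while in `CC/[CH:5]=[N:3]/C` an ethyl group sits on C5 and a methyl group on N3. The two partners join to `CC[C@@H:5]1[CH2:7][CH:2]=[CH:9][C@H:1](C)[N:3]1C`, whose ring has six atoms. Two bonds form: C7-C5 and C1-N3. C5-N3, C7-C2 and C9-C1 each drop to a single bond, and C2-C9 rises to a double bond. The step drawn here, read from left to right, is a hetero-Diels-Alder reaction of a diene with a heterodienophile.

The forecaster reasoned that neither partner was activated. It expected a large orbital gap and a barrier above that of an activated case. The forecaster thought that the methyl group on C1 would cost part of the barrier on the way to the cyclic geometry. It also expected the methyl groups on C1 and N3 to sit close to each other. For the reaction energy, the forecaster reasoned that trading three pi bonds for two sigma bonds and one new pi bond should release energy. It expected the strong carbon-nitrogen pi bond to take back part of that gain. Three substituents on consecutive atoms should add a further cost.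

Conventions for these notes: the level is ωB97M-V/def2-TZVP//B3LYP-D3(BJ)/def2-SVP in the gas phase, the energies are given in electronic energy and a barrier is counted from the separated molecules, unless something else is named. The calculation finds a 29.8 kcal/mol barrier at ωB97M-V/def2-TZVP//B3LYP-D3(BJ)/def2-SVP in the gas phase, in electronic energy, above the separated molecules. On the height of the climb: the blind forecast of 33.0 kcal/mol for the barrier in electronic energy above the separated molecules at ωB97M-V/def2-TZVP//B3LYP-D3(BJ)/def2-SVP in the gas phase lies 3.2 kcal/mol over the calculated value.

Now up the ladder of energy kinds. First comes a 32.2 kcal/mol barrier at ωB97M-V/def2-TZVP//B3LYP-D3(BJ)/def2-SVP in the gas phase, in electronic energy with zero-point energy, above the separated molecules. The enthalpy of activation is the difference in heat content between the saddle point and its starting point, with zero-point and thermal motion counted and entropy left out. Its entry is a 31.0 kcal/mol barrier at ωB97M-V/def2-TZVP//B3LYP-D3(BJ)/def2-SVP in the gas phase, in enthalpy, above the separated molecules. Free energy brings a 46.1 kcal/mol barrier at ωB97M-V/def2-TZVP//B3LYP-D3(BJ)/def2-SVP in the gas phase, in free energy (harmonic, 1 atm), above the separated molecules. With the low modes treated differently, the entry reads as a 46.3 kcal/mol barrier at ωB97M-V/def2-TZVP//B3LYP-D3(BJ)/def2-SVP in the gas phase, in free energy (low modes after Grimme, 1 atm), above the separated molecules. The other standard state carries a 44.2 kcal/mol barrier at ωB97M-V/def2-TZVP//B3LYP-D3(BJ)/def2-SVP in the gas phase, in free energy (harmonic, 1 M), above the separated molecules. Its low-mode partner is a 44.4 kcal/mol barrier at ωB97M-V/def2-TZVP//B3LYP-D3(BJ)/def2-SVP in the gas phase, in free energy (low modes after Grimme, 1 M), above the separated molecules.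

Next the geometries stay put and the method changes. On the geometries optimised at B3LYP-D3(BJ)/def2-SVP, the saddle point's and those of the minima on both sides, the barrier in electronic energy above the separated molecules in the gas phase comes to 24.0 kcal/mol at B3LYP-D3(BJ)/def2-SVP, 23.9 kcal/mol at B3LYP-D3(BJ)/6-31G(d), 27.1 kcal/mol at M06-2X/6-311+G(d,p), 29.0 kcal/mol at M06-2X/def2-TZVP and 29.8 kcal/mol at ωB97M-V/def2-TZVP. Within the one functional, in electronic energy in the gas phase, the change from B3LYP-D3(BJ)/def2-SVP to B3LYP-D3(BJ)/6-31G(d)//B3LYP-D3(BJ)/def2-SVP moves the barrier, counted from the separated molecules, by 0.1 kcal/mol: the two values count as about the same. Switching functional, in electronic energy in the gas phase, the change from B3LYP-D3(BJ)/def2-SVP to M06-2X/6-311+G(d,p)//B3LYP-D3(BJ)/def2-SVP raises the barrier, counted from the separated molecules, by 3.1 kcal/mol. A further switch of basis set: in electronic energy in the gas phase, the change from B3LYP-D3(BJ)/def2-SVP to M06-2X/def2-TZVP//B3LYP-D3(BJ)/def2-SVP raises the barrier, counted from the separated molecules, by 5.0 kcal/mol.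

Continuum media come last. The barrier, counted from the separated molecules, rises by 1.2 kcal/mol on the way from the gas phase into the SMD (solvation model based on density) continuum model of toluene, at B3LYP-D3(BJ)/def2-SVP, in electronic energy. Then the barrier, counted from the separated molecules, rises by 1.7 kcal/mol on the way from the gas phase into the SMD (solvation model based on density) continuum model of acetonitrile, at B3LYP-D3(BJ)/def2-SVP, in electronic energy. The other continuum model adds its own entry: the barrier, counted from the separated molecules, rises by 1.9 kcal/mol on the way from the gas phase into a conductor-like polarizable continuum model of acetonitrile, at B3LYP-D3(BJ)/def2-SVP, in electronic energy.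

Where the step leads. The path ends with a -25.8 kcal/mol reaction energy at ωB97M-V/def2-TZVP//B3LYP-D3(BJ)/def2-SVP in the gas phase, in electronic energy, between the minima at the two ends of the path. The same minima carry a -23.8 kcal/mol reaction energy at B3LYP-D3(BJ)/def2-SVP in the gas phase, in electronic energy, between the minima at the two ends of the path. The separated molecules give a -31.4 kcal/mol reaction energy at ωB97M-V/def2-TZVP//B3LYP-D3(BJ)/def2-SVP in the gas phase, in electronic energy, between the separate, relaxed molecules of the two sides. The blind forecast of -22.0 kcal/mol for the reaction energy in electronic energy between the separate, relaxed molecules of the two sides at ωB97M-V/def2-TZVP//B3LYP-D3(BJ)/def2-SVP in the gas phase lies 9.4 kcal/mol over the calculated value.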